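`CC[C@:4]1(C=O)[CH2:8][C:5](=O)[O:1]1>>CC[C:4](C=O)=[O:1].O=[C:5]=[CH2:8]`

`CC[C@@:4]1(c2ccccc2OC)[CH2:8][C:5](=O)[O:1]1>>CC[C:4](c1ccccc1OC)=[O:1].O=[C:5]=[CH2:8]`

The pair shown is made of two reactions of a single class: from left to right as drawn, a [2+2] cycloreversion of a beta-lactone to a ketene and a carbonyl compound each time.

One group is swapped between these two drawings: the formyl member has a formyl group on C4, and the 2-methoxyphenyl member has a 2-methoxyphenyl group there. The left-hand side of each reaction is a single molecule, a beta-lactone with a ring of four atoms, three carbons and one oxygen. Going round that ring, C4 is bonded to C8, C8 to the carbonyl carbon C5, C5 to the ring oxygen O1, and O1 back to C4. C4 also bears an ethyl group. The right-hand side of each reaction is two molecules. One is ketene, identical in both reactions and made up of C8, C5 and the carbonyl oxygen of C5. The other is a ketone built on C4, with O1 as its carbonyl oxygen.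

Two bonds break: C8-C4 and O1-C5. C8-C5 rises to a double bond, and C4-O1 rises to a double bond.

The changed group sits directly on C4, an atom whose bonds change, on both sides of each reaction. In the formyl member, the right-hand side has the aldehyde carbon bonded to the ketone carbon C4, which puts two carbonyl groups on neighbouring carbons. In the 2-methoxyphenyl member, a carbon of the benzene ring is bonded to C4, and the methoxy group stands further off, on the neighbouring ring carbon.

The four reaction energies are electronic energies, computed for the gas phase; a difference of 1.0 kcal/mol or less is too close to call; above that, the lower reaction energy is the more negative or less positive one; a reaction energy is, for both members, the difference between the separate, relaxed molecules of the two sides, left-hand side subtracted from right-hand side; the four numbers rest on the structures optimised at B3LYP-D3(BJ)/def2-SVP.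

At B3LYP/def2-SVP, 24.6 kcal/mol is computed as the reaction energy of the formyl member, 21.9 kcal/mol as that of the 2-methoxyphenyl member: a difference of 2.7 kcal/mol, and the 2-methoxyphenyl member lies lower.

The reaction energies at B3LYP-D3(BJ)/def2-SVP are 29.6 kcal/mol (the formyl member) and 28.5 kcal/mol (the 2-methoxyphenyl member): the 2-methoxyphenyl member is lower in reaction energy by 1.1 kcal/mol.

The 2-methoxyphenyl member's reaction energy less the formyl member's equals the energy of an exchange on paper, in which the 2-methoxyphenyl member's reaction runs forwards and the formyl member's backwards.

Putting B3LYP-D3(BJ)/def2-SVP in place of B3LYP/def2-SVP shifts the formyl member's reaction energy by +5.0 kcal/mol and the 2-methoxyphenyl member's by +6.6 kcal/mol; the difference between the two changes by 1.6 kcal/mol, from -2.7 kcal/mol to -1.1 kcal/mol.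

For this class the count runs over 170 pairs, which draw on 138 reactions: 0.4 kcal/mol is the median size of a difference's change, 5.2 kcal/mol that of a reaction energy's shift; in eight pairs out of ten the change is 0.7 kcal/mol or less; ranking is possible at B3LYP/def2-SVP for 134 pairs: at B3LYP-D3(BJ)/def2-SVP the ranking comes out the same in 130, opposite in none, too close to call in 4; this pair is part of that count.

Looking ahead to the next pair of this class, no correction is applied: the difference at B3LYP/def2-SVP is taken over at B3LYP-D3(BJ)/def2-SVP, and eight times out of ten that misses by 0.7 kcal/mol or less; of the 134 ranked pairs the ranking survives in 130; the 0.4 kcal/mol of a difference compares with 5.2 kcal/mol for a reaction energy on its own: at least double; the accuracy of either level is not what these counts test.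

Held against that rule, this pair's difference changes by 1.6 kcal/mol, outside the rule's 0.7 kcal/mol; at B3LYP/def2-SVP as at B3LYP-D3(BJ)/def2-SVP, the lower reaction energy belongs to the 2-methoxyphenyl member.

How often such an estimate holds was counted on some computed cases of the class; for further cases it may hold less often.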